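The forecaster thought of one thing first on seeing `c1coc([C:5]2=[CH:1][CH2:2][S:8][CH:9]=[CH:6]2)c1>>c1coc(/[C:5](=[CH:6]/[CH:9]=[S:8])[CH:1]=[CH2:2])c1`: the new thiocarbonyl group at the end of the open chain.

The step drawn here, read from left to right, is a six-electron ring opening of a 2H-thiopyran, in which the bond from sulfur to the saturated ring carbon breaks, to an open-chain thiocarbonyl compound with a cis middle double bond.

What do the drawn structures show? The closed ring has six atoms: S8, C2, C1, C5, C6 and C9. C2 is the saturated carbon, bonded to S8 and C1. The ring holds two carbon-carbon double bonds, C1-C5 and C6-C9, and a furan ring is attached to C5. One bond breaks, S8-C2. C2-C1, C5-C6 and S8-C9 each rise to a double bond, while C1-C5 and C6-C9 drop to single bonds. One end of the open chain is the methylene carbon C2, doubly bonded to C1. The other end is sulfur, doubly bonded to C9. The furan ring stays on C5.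

What would the opening cost? The forecaster reasoned that the thiocarbonyl pi bond would be weak beside the carbon-sulfur sigma bond being lost. The opening should be noticeably uphill, with the closed ring the more stable isomer.

Where would the saddle point lie on the path? An uphill opening should place its transition state toward the product side. The forecaster pictured the breaking bond stretched far and the new pi system largely developed. The forecaster judged the position late.

What would that mean for the climb? The forecaster argued that the uphill character would push the barrier up. The long, soft carbon-sulfur bond should keep the barrier from being very high.

And the breaking bond itself? The forecaster reasoned that sulfur bonds run long. A late transition state should carry this bond well beyond a normal single bond.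

How high is the climb? Unless something else is named, barriers are counted from the reactant at its lowest located minimum and given in electronic energy, in the gas phase, at ωB97M-V/def2-TZVP//B3LYP-D3(BJ)/def2-SVP. The calculation gives a barrier of 30.6 kcal/mol above the reactant at its lowest located minimum, in electronic energy at ωB97M-V/def2-TZVP//B3LYP-D3(BJ)/def2-SVP in the gas phase. The blind forecast of 30.0 kcal/mol for the barrier in electronic energy above the reactant at its lowest located minimum at ωB97M-V/def2-TZVP//B3LYP-D3(BJ)/def2-SVP in the gas phase came out 0.6 kcal/mol too low, which counts as a hit.

What separates the two ends of the step? They stand apart by a 19.9 kcal/mol reaction energy between the reactant and the product, each at its lowest located minimum, in electronic energy at ωB97M-V/def2-TZVP//B3LYP-D3(BJ)/def2-SVP in the gas phase.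

What kind of saddle point crowns this path? The optimised structure has a single imaginary frequency of 231i cm-1.

How far apart are sulfur and the methylene carbon there? The breaking bond shows an S8-C2 distance of 1.84 Å at the reactant end of the path and an S8-C2 distance of 2.58 Å at the transition state. The forecast of 2.40 Å for S8-C2 came out 0.18 Å too short.

What happens to the charge on the two atoms of this bond? Charges are IAO charges and bond orders are Wiberg bond orders in the IAO basis, at B3LYP-D3(BJ)/def2-SVP. Sulfur carries 0.18 e on S8 at the reactant end of the path and -0.04 e on S8 at the transition state. The other end of the breaking bond has -0.31 e on C2 at the reactant end of the path and -0.21 e on C2 at the transition state.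

How far have the bonds come at the saddle point? The breaking bond has an S8-C2 bond order of 0.31. Across the chain stand an S8-C9 bond order of 1.55, a C2-C1 bond order of 1.59 and a C5-C6 bond order of 1.37. Beside them stand a C1-C5 bond order of 1.25 and a C6-C9 bond order of 1.38. S8-C2 stands at 73% of its change in bond order. Along the path the bonds change in one stage.

That leaves the place of the saddle point on the path. The blind forecast that the transition state would be late holds: this is a late transition state.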